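`CCC/[C:3](C)=[S+:4]/[O-:2].c1coc(C[C:1]#[CH:8])n1`

Which bonds have to be made and broken here: C3-C1, O2-C8, anything else? Read them off the drawing: `CCC/[C:3](C)=[S+:4]/[O-:2].c1coc(C[C:1]#[CH:8])n1>>CCC[C@:3]1(C)[S:4][O:2][CH:8]=[C:1]1Cc1ncco1`.

The step drawn here, read from left to right, is a 1,3-dipolar cycloaddition of a sulfine (a thiocarbonyl oxide) to an alkyne.

This sulfine has two forms, and this step starts from the one with the larger group on carbon across from the oxygen; its barrier and reaction energy count from that form alone.

What are you looking at in each molecule? In the sulfine, C3 carries a methyl group and a propyl group and is doubly bonded to S4. S4 bears a formal positive charge, and O2, singly bonded to S4, bears a formal negative charge. In the alkyne, C8 is the terminal carbon and carries a hydrogen. C1 is the inner carbon, and a methylene group links it to the carbon between oxygen and nitrogen of an oxazole ring.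

Which atom meets which? C3 of the sulfine bonds to C1, the alkyne carbon with the methylene group, so C3-C1 forms. O2 bonds to the terminal carbon, so O2-C8 forms. What is broken? No pair of atoms comes apart in the drawing. C3-S4 drops to a single bond, and C1-C8, drawn triple in the alkyne, is drawn double in the product.

What do you get? A five-membered ring runs C3, S4, O2, C8, C1 and back to C3, and it holds no formal charge. C3 now bears the methyl group, the propyl group, S4 and C1, and the product is drawn with one defined configuration at that carbon.

Each barrier stands above the separated molecules; every barrier here is an electronic energy at B3LYP-D3(BJ)/def2-SVP; no structure was relaxed in a solvent model: each such model acts on the gas-phase geometries as they are.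

The barrier of this step is 13.4 kcal/mol in the gas phase, 15.7 kcal/mol in a conductor-like polarizable continuum model of toluene, a shift of +2.3 kcal/mol with the change of medium.

Taking the 695 counted steps of the class together, a median shift of +1.7 kcal/mol is found, and a span of +0.9 kcal/mol to +2.3 kcal/mol for eight of ten; this step belongs to those counted and lies at the upper edge of that span.

As for a further step of this class, the estimate of the barrier in the conductor-like model of toluene is the value in the gas phase plus 1.7 kcal/mol, in most cases within 0.8 kcal/mol (so far does the span reach from its median); what the margin covers is the shift's spread among the counted steps, not a model's error.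

This step's barrier by the rule is 13.4 kcal/mol plus 1.7 kcal/mol, which is 15.1 kcal/mol; in the conductor-like model of toluene the calculation finds 15.7 kcal/mol, so that 0.6 kcal/mol lies between the two, inside the margin; the barrier in the gas phase, left as it is, lies 2.3 kcal/mol from the value computed in the conductor-like model of toluene.

How often such an estimate holds was counted on some computed cases of the class; for further cases it may hold less often.

Oxidised sulfur needs a larger basis than def2-SVP. With the geometries unchanged, a better level, ωB97M-V/def2-TZVP, gives this step a gas-phase barrier of 24.1 kcal/mol.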